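Start with what is drawn. In `C=[C:4]=[C:6](C)[CH:5](N)[NH2:1]` the carbon C5 carries two amino groups and one hydrogen, and it is bonded to C6. C6 bears a methyl group and is one end of an allene: it is double-bonded to the central carbon C4, which in turn is double-bonded to a terminal methylene group. N1 is the nitrogen of one of the two amino groups on C5.

The product is `C=[C:4]1[C:6](C)([NH2:1])[CH:5]1N`, a three-membered carbon ring with the methylene group still double-bonded to C4 outside the ring. To get there, the amino group moves over by one carbon: C5-N1 breaks and C6-N1 forms. C5 is then joined to the central allene carbon, which means that C5-C4 forms and the ring closes. The bond C6-C4 drops to a single bond. The second amino group stays on C5, and the methyl group stays on C6, which now holds the migrated amino group as well.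

At the saddle point the reacting atoms N1, C5, C4 and C6 form a ring of four atoms. All geometries, meaning the saddle point and the minima on both sides of it, were optimised at one level; the other levels are single points on those structures.

How high is the climb for this shift of an amino group with ring closure in the same step? How does the number differ from one level to the next? Before any energy, the convention: the level is B3LYP-D3(BJ)/def2-SVP in the gas phase and the energies are given in electronic energy, unless something else is named; a barrier is counted from the minimum at the reactant end of the path.

For the climb itself, the barrier in electronic energy above the minimum at the reactant end of the path in the gas phase, always with the saddle point and the minima on both sides as optimised at B3LYP-D3(BJ)/def2-SVP, comes to 69.2 kcal/mol at B3LYP-D3(BJ)/def2-SVP, 70.0 kcal/mol at B3LYP/def2-SVP and 68.5 kcal/mol at ωB97M-V/def2-TZVP.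

What does the dispersion term contribute to this number? The calculation's answer is that at B3LYP-D3(BJ)/def2-SVP, in electronic energy, the D3(BJ) dispersion term moves the barrier, counted from the minimum at the reactant end of the path, by 0.8 kcal/mol, which counts as about the same.

Where does the product end lie? At the geometry's own level the calculation finds a reaction energy of 10.2 kcal/mol in electronic energy between the minima at the two ends of the path at B3LYP-D3(BJ)/def2-SVP in the gas phase. With the dispersion term left out comes a reaction energy of 10.5 kcal/mol in electronic energy between the minima at the two ends of the path at B3LYP/def2-SVP//B3LYP-D3(BJ)/def2-SVP in the gas phase. The third level yields a reaction energy of 10.7 kcal/mol in electronic energy between the minima at the two ends of the path at ωB97M-V/def2-TZVP//B3LYP-D3(BJ)/def2-SVP in the gas phase.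

That leaves the shift of the climb at this third level, and set against B3LYP-D3(BJ)/def2-SVP, ωB97M-V/def2-TZVP//B3LYP-D3(BJ)/def2-SVP moves the barrier, counted from the minimum at the reactant end of the path, by 0.7 kcal/mol, which counts as about the same, both in electronic energy in the gas phase.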